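What barrier, what lengths of the two forming bonds and what look of the transition state belong to the step `C[Si](C)(C)[N:8]=[N+:3]=[N-:1].CNC(=O)[CH:7]=[CH2:9]>>CNC(=O)[C@@H:7]1[N:1]=[N:3][N:8]([Si](C)(C)C)[CH2:9]1`?

The forecaster reasoned that the two molecules would close a ring in one step and pass through no intermediate. The step drawn here, read from left to right, is a 1,3-dipolar cycloaddition of an azide to an alkene. Partner A is `C[Si](C)(C)[N:8]=[N+:3]=[N-:1]`, which bears N1, N3 and N8, and partner B is `[CH2:9]=[CH:7]C(=O)NC`, which bears C7 and C9. In the drawing, N8 carries the silyl group, C7 carries the amide group and C9 is the methylene end of the alkene. Two bonds form, N8-C9 and N1-C7, and the five atoms N1, N3, N8, C9 and C7 make up the ring of the product. C9-C7 drops to a single bond, and N8-N3 drops to a single bond as well.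

The forecaster reasoned that the large silyl group on N8 would steer that nitrogen toward the open methylene end at C9. It reasoned that C7 would be the less accessible carbon because it carries the amide group. It thought that the carbonyl could stabilise a partial negative charge on C7 in an unequal approach. The forecaster concluded that both effects would point the same way. N8-C9 should therefore be the shorter bond at the transition state, and N1-C7 should be the longer one. The forecaster judged that the reaction would release energy and that the barrier would arise mainly from bending the linear azide into the geometry of the ring. The forecaster pictured bonds still beyond their final lengths and an azide already partly bent at the transition state. It concluded that this transition state would be central.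

Now the energies. Energies are given in electronic energy at ωB97M-V/def2-TZVP//B3LYP-D3(BJ)/def2-SVP in the gas phase and a barrier is counted from the separated molecules, unless something else is named. For the step from end to end, the calculation arrives at a reaction energy that comes to -26.3 kcal/mol in electronic energy between the separate, relaxed molecules of the two sides at ωB97M-V/def2-TZVP//B3LYP-D3(BJ)/def2-SVP in the gas phase. The path has a single stage. The climb to its summit comes out as a barrier of 17.1 kcal/mol in electronic energy above the separated molecules at ωB97M-V/def2-TZVP//B3LYP-D3(BJ)/def2-SVP in the gas phase. The blind forecast of 19.0 kcal/mol for the barrier in electronic energy above the separated molecules at ωB97M-V/def2-TZVP//B3LYP-D3(BJ)/def2-SVP in the gas phase lies 1.9 kcal/mol over the calculated value and counts as a hit.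

The frontier orbitals of the separate molecules come next, with the HOMO of partner A at -7.1 eV at B3LYP-D3(BJ)/def2-SVP and the LUMO of partner B at -1.0 eV at B3LYP-D3(BJ)/def2-SVP. The gap from the HOMO of partner A to the LUMO of partner B at B3LYP-D3(BJ)/def2-SVP, 6.1 eV, is smaller than the gap from the HOMO of partner B to the LUMO of partner A at B3LYP-D3(BJ)/def2-SVP, 6.9 eV.

Then the geometry. At the transition state the reacting atoms form a ring of five atoms, in the s-cis form, where the oxygen of the carbonyl group on C7 lies on the same side of its bond to C7 as the double bond C9-C7. The optimised saddle point has N8-C9 at 2.01 Å at the transition state. The forecast of 2.05 Å for N8-C9 is 0.04 Å longer than the calculated value and counts as a hit. The other forming bond comes out with N1-C7 at 2.18 Å. The forecast of 2.35 Å for N1-C7 is 0.17 Å longer than the calculated value. The product has N8-C9 at 1.47 Å at the product end of the path and N1-C7 at 1.49 Å.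

The bond orders are of Wiberg's kind, in the IAO basis and the charges are IAO charges, at B3LYP-D3(BJ)/def2-SVP. The saddle point shows an N8-C9 bond order of 0.44 at the transition state and an N1-C7 bond order of 0.35. The bonds already present in the two molecules stand at an N8-N3 bond order of 1.44, a C9-C7 bond order of 1.46 and an N3-N1 bond order of 2.10. How far have the two forming bonds come? N8-C9 has covered 45% of the way to its product bond order, and N1-C7 has covered 36% of the way to its product bond order. The two forming bonds have made 41% of their change in bond order on average, with a synchronicity of 0.88 at the transition state. On the look of the transition state, the blind forecast that the transition state would be central holds: the transition state is central.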